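`O=[C:4]([CH:1]=[N+:6]=[N-:9])[CH2:3]Cc1ccc(C(F)(F)F)cc1`

The carbonyl carbon C4 of the reactant stands between two carbons: C1, which bears one hydrogen and the diazo group, and C3, a methylene carbon. The diazo group runs from C1 through N6, drawn with a formal positive charge, to the terminal N9, drawn with a formal negative charge. Beyond C3 the chain continues through a second methylene carbon to a benzene ring, and that ring carries a trifluoromethyl group para to the chain. The reaction as drawn is `O=[C:4]([CH:1]=[N+:6]=[N-:9])[CH2:3]Cc1ccc(C(F)(F)F)cc1>>[N:9]#[N:6].O=[C:4]=[CH:1][CH2:3]Cc1ccc(C(F)(F)F)cc1`. The step drawn here, read from left to right, is a Wolff rearrangement. One molecule, a diazo ketone, stands on the left, and two molecules stand on the right: dinitrogen and a ketene. Two bonds break and one new bond forms. The C1-N6 bond breaks, and N6 departs with N9 as a neutral molecule, in which the N6-N9 bond rises to a triple bond. The C3-C4 bond breaks as well, and C3 with its arylethyl chain passes from C4 to C1, where the new C3-C1 bond forms. The C4-C1 bond rises to a double bond. In the ketene, C4 bears the oxygen and C1 and has no other substituent, while C1 bears its original hydrogen and C3. The benzene ring, the trifluoromethyl group and the second methylene carbon take part in none of these bond changes.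

Barriers from the reactant at its lowest located minimum, in electronic energy, in the gas phase, on geometries optimised at B3LYP-D3(BJ)/def2-SVP. Between M06-2X/def2-TZVP and ωB97M-V/def2-TZVP this step's barrier moves by -4.1 kcal/mol: from 37.2 kcal/mol to 33.1 kcal/mol. Its class, 97 steps computed alike, has a median of -4.0 kcal/mol for that change, with eight of ten from -4.3 kcal/mol to -3.7 kcal/mol: this step lies inside that span. Add the class's median to a barrier at M06-2X/def2-TZVP: in eight of ten or more of these steps the sum lay within 0.3 kcal/mol of the barrier at ωB97M-V/def2-TZVP; on a next step of the class allow for as much. Held against this step: the sum, 33.2 kcal/mol, lies 0.1 kcal/mol from the barrier at ωB97M-V/def2-TZVP, 33.1 kcal/mol: inside the allowance.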